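Study note on one step, drawn with labels: `c1(O)c(C(NCC[CH:7]=[CH2:6])=O)c(=O)n(Cc2ccccc2)c2c1scc2.c1cc([C:4]#[N+:1][O-:8])ccc1F>>O=C(c1c(O)c2c(n(Cc3ccccc3)c1=O)ccs2)NCC[C@@H:7]1[O:8][N:1]=[C:4](c2ccc(cc2)F)[CH2:6]1`.

First look: the forecaster thought that the alkene bore only a simple alkyl chain and should get no strong polar acceleration.

The drawing shows a cycloaddition of a nitrile oxide to a terminal alkene.

Reading the drawing myself: C6 is the terminal alkene carbon, and C7 carries the chain. C4 carries the fluorophenyl ring and is bonded to N1, which is bonded to O8. C6-C4 and C7-O8 form, C6-C7 becomes a single bond, the C4-N1 triple bond becomes a double bond, and in the product C4, N1, O8, C7 and C6 make up one ring.

Back to the reasoning on the barrier. The forecaster judged that the para-fluoro group would have little electronic effect on the dipole. It reasoned that the aryl ring would give up some conjugation with C4 as the dipole bent. The forecaster thought that the amide and the hydroxy-pyridone system lay too far away to act directly on the reacting atoms. It argued that they could influence the energy reference. The forecaster reasoned that the paired partners could gain stabilisation from stacking and from contact between the nitrile oxide oxygen and the amide hydrogen. It expected some of this to be lost at the saddle point, and it concluded that the barrier should be somewhat above the value for separated partners.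

On the geometry, the forecaster judged that a strongly exothermic step would have both forming bonds long at the transition state. It expected C6-C4 to be the shorter of the two, with bonding at the terminal carbon running ahead. The forecaster reasoned that C7-O8 would be the longer bond because C7 was the more substituted carbon and the oxygen end of the dipole bonded later in these additions.

Now the energies.

Both energies and geometries are those of a neural network potential named OrbMol v2. The potential approximates ωB97M-V/def2-TZVPD. Energies and geometries both carry a correction from a small network taught on similar steps at the potential's target DFT level. Energies are gas-phase electronic energy, measured from the two partners' complex.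

For this step the computation returns a barrier that comes to 20.0 kcal/mol. The blind forecast of 15.5 kcal/mol for the barrier lay 4.5 kcal/mol too low. The start is one located arrangement of the partners, in one conformer, which need not be the lowest.

Over the whole step there is a -42.4 kcal/mol reaction energy between the two end minima. The product has a C6-C4 separation of 1.50 Å at the product end of the path and C7-O8 measuring 1.45 Å at the product end of the path.

Now the picture at the transition state. GFN2-xTB yielded both the charges and the Wiberg bond orders. The two new bonds show a bond order of 0.27 for C6-C4 at the saddle and a bond order of 0.18 for C7-O8. The alkene carbons have a bond order of 1.69 for C6-C7. On the nitrile oxide side there is a bond order of 2.06 for C4-N1, along with a bond order of 1.38 for N1-O8.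

Lengths come next. The computed structure shows a C6-C4 length of 2.15 Å at the saddle. The forecast of 2.22 Å for C6-C4 turned out 0.07 Å too long.

On the oxygen side the same structure has C7-O8 of length 2.32 Å at the saddle. The guess of 2.42 Å for C7-O8 ended up 0.10 Å too long.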